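Two molecules of the same type meet one partner here, and the structures as drawn show where they part. In `C[CH:7]=[N+:5]=[N-:9]` the carbon C7 carries a methyl group; in `CN(C)C(=O)C=[N+]=[N-]` the same carbon carries a dimethylcarbamoyl group. The partner in both cases is the alkyne `[CH:4]#[C:3]CC`, with an ethyl group on C3 and a hydrogen on C4. The reaction of the methyl member is drawn as `C[CH:7]=[N+:5]=[N-:9].CC[C:3]#[CH:4]>>CC[C:3]1=[CH:4][C@H:7](C)[N:5]=[N:9]1`. C7-C4 forms and N9-C3 forms, while C7-N5 drops to a single bond and C3-C4 drops to a double bond. The one change in structure therefore stands directly on a reacting atom, and not at some remove from it: C7 is an atom that gains a bond.

The forecaster reasoned that an alkyne with only an ethyl group would mainly accept electrons from the highest occupied orbital of the diazo partner. It thought that this orbital would carry most of its density at C7. The forecaster argued that a methyl group would raise the orbital as a weak donor. It reasoned that the dimethylcarbamoyl group would draw charge from C7 into its carbonyl, and that this would lower the orbital and weaken the interaction. The forecaster expected the methyl member to have the lower barrier, and it guessed a definite gap to the other member.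

The setting, unless another is named: electronic energy, ωB97M-V/def2-TZVP//B3LYP-D3(BJ)/def2-SVP, the gas phase, with a barrier measured from the separated molecules. On the ordering of the two members, the blind forecast that the methyl member would have the lower barrier holds: the barrier in electronic energy above the separated molecules at ωB97M-V/def2-TZVP//B3LYP-D3(BJ)/def2-SVP in the gas phase for the dimethylcarbamoyl member, 21.0 kcal/mol, is higher than that for the methyl member, 14.8 kcal/mol. Between the two barriers the calculation finds that the barrier in electronic energy above the separated molecules at ωB97M-V/def2-TZVP//B3LYP-D3(BJ)/def2-SVP in the gas phase of the dimethylcarbamoyl member lies 6.2 kcal/mol above that of the methyl member. The blind forecast of 3.0 kcal/mol for the gap by which the methyl member would lie below the other, both barriers taken in electronic energy above the separated molecules at ωB97M-V/def2-TZVP//B3LYP-D3(BJ)/def2-SVP in the gas phase, came out 3.2 kcal/mol too small.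

The transition states come next. At the transition state of each member the reacting atoms form a ring of five atoms, and the dimethylcarbamoyl member has its carbonyl group s-trans. The varied group stands on C7. The bond to ask about is therefore C7-C4, and then N9-C3 at the other end of the closing ring. Bond orders are Wiberg bond orders in the IAO basis, at B3LYP-D3(BJ)/def2-SVP. On the position of the saddle point along the path, the transition state is early in both members. For the two forming bonds, the two members are about the same in the mean share of their change in bond order that the two forming bonds have made, the share of its change in bond order that C7-C4 has made, the share of its change in bond order that N9-C3 has made and the synchronicity, all at the transition state.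

What remains is the end of the path. Each step ends in a ring of five atoms, `CCC1=C[C@H](C)N=N1` for the methyl member and `CCC1=C[C@H](C(=O)N(C)C)N=N1` for the dimethylcarbamoyl member. For these two products the calculation shows that the reaction energy in electronic energy between the separate, relaxed molecules of the two sides at ωB97M-V/def2-TZVP//B3LYP-D3(BJ)/def2-SVP in the gas phase for the methyl member, -59.4 kcal/mol, is lower than that for the dimethylcarbamoyl member, -50.9 kcal/mol. A further pair of computed barriers stands beside the first: the barrier in electronic energy above the separated molecules at B3LYP-D3(BJ)/def2-SVP in the gas phase for the methyl member, 11.6 kcal/mol, is lower than that for the dimethylcarbamoyl member, 16.2 kcal/mol.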